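What could the forecaster see? The structures, the bonds that change, the level and the medium. It saw no number of the calculation. I start where it started, with the drawing: `C1CC1/[CH:8]=[S+:9]/[O-:7].C[C:1]#[C:2]c1ccoc1>>C[C:1]1=[C:2](c2ccoc2)[O:7][S:9][C@@H:8]1C1CC1`. As drawn, from left to right, this step is a 1,3-dipolar cycloaddition of a sulfine (a thiocarbonyl oxide) to an alkyne. Partner A is `[O-:7]/[S+:9]=[CH:8]/C1CC1`, which bears O7, C8 and S9, and partner B is `C[C:1]#[C:2]c1ccoc1`, which bears C1 and C2.

I read the drawing atom by atom. In partner A, S9 is bonded to O7 and to C8. C8 bears the cyclopropyl group. In partner B, C1 bears the methyl group and C2 bears the furyl group. C1 and C2 are joined by a triple bond. In the product, O7, S9, C8, C1 and C2 make a five-membered ring. So two bonds form: C8-C1 and O7-C2. C8-S9 drops to a single bond. C1-C2 is drawn as a double bond in the product. That is all the drawing gives me.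

Now the forecaster's line of thought. The forecaster reasoned that C8 carried most of the nucleophilic character and the larger frontier orbital lobe. The forecaster judged O7 a weak, hard nucleophile tied to a positively charged sulfur. The forecaster thought the furyl group could stabilize developing positive character at C2. The forecaster reasoned that C1 was the more accessible end. The forecaster expected C8 to reach for C1 while O7 lagged toward C2. The forecaster pictured the carbon-carbon bond well advanced and the carbon-oxygen bond still long. The forecaster reasoned that the alkyne was not activated by an electron-withdrawing group. The forecaster thought the sulfine only modestly reactive as a dipole. The forecaster inferred its barrier from those two points. The forecaster concluded that the bond-forming character would keep the transition state central.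

I go through the calculation item by item now. Geometry comes first. The saddle point of this step has C8-C1 measuring 2.21 Å at the transition state. The forecast of 2.20 Å for C8-C1 was 0.01 Å too short, which counts as a hit. On to the second new bond: the optimised structure has O7-C2 measuring 2.22 Å. The forecast of 2.55 Å for O7-C2 was 0.33 Å too long.

I need a yardstick for those two distances. The ring in the product has C8-C1 measuring 1.52 Å at the product end of the path and O7-C2 measuring 1.37 Å.

How do the bonds change along the path? Along the path the bonds change in one stage. Distance alone will not do for me, so I turn to electrons. By bond order is meant the Wiberg bond order in the IAO basis, by charge the IAO charge, at B3LYP-D3(BJ)/def2-SVP. The two new bonds show C8-C1 with a bond order of 0.34 at the transition state and O7-C2 with a bond order of 0.26. The other three changing bonds show C8-S9 with a bond order of 1.31, C1-C2 with a bond order of 2.36 and O7-S9 with a bond order of 1.15. C8-C1 stands at 34% of its change in bond order, and O7-C2 stands at 25% of its change in bond order. The two forming bonds have made 30% of their change in bond order on average. Now the look of the transition state. The blind forecast that the transition state would be central does not hold: this is an early transition state.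

Next the frontier orbitals of the two partners. I set each HOMO against the other partner's LUMO. The gap from the HOMO of partner B to the LUMO of partner A at B3LYP-D3(BJ)/def2-SVP, 4.1 eV, is smaller than the gap from the HOMO of partner A to the LUMO of partner B at B3LYP-D3(BJ)/def2-SVP, 6.3 eV. Then the charge on each partner. Partner B has given up 0.05 e of charge at the transition state, and partner A has taken up 0.05 e of charge at the transition state.

Energies are all that remain. Unless something else is named, an energy here is a free energy (low modes after Grimme, 1 M) at ωB97M-V/def2-TZVP on geometries from B3LYP-D3(BJ)/def2-SVP in the gas phase, and a barrier is counted from the complex of the two partners. I take the whole step before the climb. From end to end the calculation gives a -39.3 kcal/mol reaction energy in free energy (low modes after Grimme, 1 M) between the minima at the two ends of the path at ωB97M-V/def2-TZVP//B3LYP-D3(BJ)/def2-SVP in the gas phase.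

Now the climb itself. I split it into what each partner pays and what the two get back from each other. The electronic distortion energy of partner A at B3LYP-D3(BJ)/def2-SVP in the gas phase, 13.1 kcal/mol, and that of partner B, 13.4 kcal/mol, are about the same. The 13.1 kcal/mol of electronic energy to distort partner A, the 13.4 kcal/mol of electronic energy to distort partner B and the electronic interaction energy of -12.5 kcal/mol between them add up to the barrier of 14.0 kcal/mol in electronic energy above the separated molecules at B3LYP-D3(BJ)/def2-SVP in the gas phase. One figure is left, the climb from the complex. The calculation arrives at a 30.4 kcal/mol barrier in free energy (low modes after Grimme, 1 M) above the complex of the two partners at ωB97M-V/def2-TZVP//B3LYP-D3(BJ)/def2-SVP in the gas phase. The blind forecast of 23.0 kcal/mol for the barrier in free energy (low modes after Grimme, 1 M) above the complex of the two partners at ωB97M-V/def2-TZVP//B3LYP-D3(BJ)/def2-SVP in the gas phase was 7.4 kcal/mol too low.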